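`C=[CH:2][N:4](N)/[C:1](C)=[N:6]/C`

The ring of atoms in which the bonds change, four atoms at the saddle point, is C1, N4, C2 and N6 in this step: `C=[CH:2][N:4](N)/[C:1](C)=[N:6]/C>>C=[CH:2][N:6](C)/[C:1](C)=[N:4]/N`. Sorted by what happens to the bonds, this step stands with steps that start from one molecule, from a public data set, recomputed at one level, in which likewise a carbon-nitrogen bond forms, a carbon-nitrogen bond breaks, a carbon-nitrogen single bond becomes a double bond and a carbon-nitrogen double bond becomes a single bond. The class takes in which changing bonds share an atom and leaves out all else in a structure; in size the members go up to 9 non-hydrogen atoms. The reactant is an open-chain molecule in which C1 joins the two nitrogen atoms N4 and N6: it carries a methyl group, a single bond to N4 and a double bond to N6. N4 has three neighbours: C1, the nitrogen of an amino group, and C2. C2 is the inner carbon of a vinyl group, with one hydrogen and a double bond to a methylene end. N6 has two neighbours, C1 and the carbon of a methyl group. N4-C2 breaks and C2-N6 forms, so the vinyl group, attached through C2 throughout, exchanges N4 for N6 as its nitrogen. N4-C1 rises to a double bond and C1-N6 drops to a single bond. C1 is the atom common to these two changes of order, C2 is common to the bond that forms and the bond that breaks, and N4 and N6 each take part in two changing bonds. New in the product are the C2-N6 bond and the double bond between C1 and N4: N6 now bears three carbon atoms, C1, C2 and its methyl group, while N4 bears C1 and the amino nitrogen. Both barriers count from the minimum at the reactant end of the path, at B3LYP-D3(BJ)/def2-SVP, with geometries and harmonic frequencies of that level, as an ideal gas at 298.15 K and 1 atm; in this class one molecule passes through the saddle point. Three terms lead from the electronic barrier to the free energy of activation: zero-point energy, thermal enthalpy, and minus the temperature times the entropy, each as a change. This step has an electronic barrier of 54.7 kcal/mol; in free energy it stands at 52.9 kcal/mol: a correction of -1.8 kcal/mol. Over 76 counted steps of the class: a median correction of -1.8 kcal/mol, -3.2 kcal/mol to -0.7 kcal/mol for four in five; this step's correction lies inside that range. For a further step of the class: its electronic barrier less 1.8 kcal/mol, margin 1.4 kcal/mol: enough in at least four of five counted steps. Applied here the rule yields 52.9 kcal/mol, the calculation 52.9 kcal/mol; that leaves 0.0 kcal/mol, which is inside the margin.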